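`CO[CH:5]=[CH2:1].Clc1ccc([C:6](=[O:9])[O:3][OH:10])cc1>>CO[C@H:5]1[CH2:1][O:10]1.Clc1ccc([C:6]([OH:9])=[O:3])cc1`

`CO[CH:5]=[CH2:1].CC(C)[C:6](=[O:9])[O:3][OH:10]>>CO[C@H:5]1[CH2:1][O:10]1.CC(C)[C:6]([OH:9])=[O:3]`

The two reactions shown share their class: either one, taken from left to right as drawn, is an epoxidation of an alkene by a peracid (the Prilezhaev reaction).

A single group separates the two drawings: a 4-chlorophenyl group in the 4-chlorophenyl member, an isopropyl group in the isopropyl member. The left-hand side of both reactions holds the alkene `CO[CH:5]=[CH2:1]`, with the methoxy group on C5 and a methylene end at C1. Its partner is the peracid `Clc1ccc([C:6](=[O:9])[O:3][OH:10])cc1` in the 4-chlorophenyl member and the peracid `CC(C)[C:6](=[O:9])[O:3][OH:10]` in the isopropyl member; in each, C6 carries O9 as a carbonyl oxygen and is joined through O3 to O10, which bears H10. The right-hand side holds the epoxide `CO[C@H:5]1[CH2:1][O:10]1`, a three-membered ring of C1, C5 and O10, beside a carboxylic acid: `Clc1ccc([C:6]([OH:9])=[O:3])cc1` in the 4-chlorophenyl member and `CC(C)[C:6]([OH:9])=[O:3]` in the isopropyl member. Three bonds stand on the right-hand side that are absent on the left: C1-O10, C5-O10 and H10-O9. Two bonds are gone: O10-H10 and O10-O3. C1-C5 drops to a single bond, C6-O9 drops to a single bond, and O3-C6 rises to a double bond. On both sides the changed group is bonded to C6, which places it next to an atom whose bonds change. O10, C1 and C5 lie further off.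

A difference of 1.0 kcal/mol or less is too close to call; above that, the lower reaction energy is the more negative or less positive one; for both members the reaction energy is taken between the separate, relaxed molecules of the two sides, right-hand side less left-hand side; what is compared throughout is the electronic reaction energy in the gas phase; the same structures, those optimised at B3LYP-D3(BJ)/def2-SVP, are used at both levels.

At B3LYP-D3(BJ)/def2-SVP the reaction energy of the 4-chlorophenyl member is -47.7 kcal/mol and that of the isopropyl member -46.6 kcal/mol, so that the 4-chlorophenyl member lies 1.1 kcal/mol lower.

The 4-chlorophenyl member's reaction energy at ωB97M-V/def2-TZVP amounts to -50.0 kcal/mol, the isopropyl member's to -48.7 kcal/mol: a difference of 1.3 kcal/mol, and the 4-chlorophenyl member lies lower.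

The difference, the isopropyl member's reaction energy less the 4-chlorophenyl member's, is itself a reaction energy: that of a formal exchange, the isopropyl member's reaction run forwards and the 4-chlorophenyl member's run backwards.

The 4-chlorophenyl member's reaction energy shifts by -2.3 kcal/mol between B3LYP-D3(BJ)/def2-SVP and ωB97M-V/def2-TZVP; the isopropyl member's shifts by -2.1 kcal/mol: the difference goes from +1.1 kcal/mol to +1.3 kcal/mol, a change of 0.2 kcal/mol.

For 756 counted pairs from 492 reactions of the class, this change of level shifts a reaction energy by 1.8 kcal/mol and the difference within a pair by 0.2 kcal/mol, median sizes; in eight pairs out of ten the difference changes by at most 0.5 kcal/mol; of 418 pairs with a lower member at B3LYP-D3(BJ)/def2-SVP, that member is still the lower at ωB97M-V/def2-TZVP in 390, the other one in none, and the call is too close in 28; this pair was itself counted for the class.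

If a pair is a new one of this class, take the difference as it stands at B3LYP-D3(BJ)/def2-SVP and use that value at ωB97M-V/def2-TZVP: eight pairs out of ten stay within 0.5 kcal/mol; the ranking is kept in 390 of 418 ranked pairs; one reaction energy alone shifts by 1.8 kcal/mol in the median, at least double the 0.2 kcal/mol of a difference; the accuracy of either level is not what these counts test.

This pair's own difference changes by 0.2 kcal/mol between the two settings, within the rule's 0.5 kcal/mol; the ranking is the same both times: the 4-chlorophenyl member lies lower at B3LYP-D3(BJ)/def2-SVP and at ωB97M-V/def2-TZVP.

How often such an estimate holds was counted on some computed cases of the class; for further cases it may hold less often.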